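A: The forecaster saw the drawn reaction, `[H]/N=[C:2](\[C:6](N)=[C:8](C)C)[NH:9]C>>[H]/N=[C:2]1\[C-:6](N)[C:8](C)(C)[N@@H+:9]1C`, along with the bonds that change, the level and the medium, and it saw no number of the calculation.

B: What can anyone read off those structures?

A: C2 carries an imine nitrogen, the nitrogen N9 with its methyl group, and C6. C6 carries an amino group and a double bond to C8, and C8 carries two methyl groups. N9-C8 forms, so a four-membered ring of C2, C6, C8 and N9 closes. C6-C8 drops to a single bond. As drawn, C6 ends with a negative formal charge and N9 with a positive one, and no hydrogen moves.

B: How did the forecaster read that step?

A: The forecaster reasoned that the lone pair of N9 would attack C8 and push the double-bond electrons onto C6. It thought C8 a poor target because two methyl groups should leave it electron rich. The forecaster judged that the neighbouring groups could offer the carbanion at C6 only weak compensation.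

B: And the starting side?

A: The forecaster pictured the reactant as a neutral, conjugated system. It concluded that the climb would have to pay for separated charges locked into a four-membered ring.

B: Where would that put the saddle point?

A: The forecaster expected a late saddle point that would look like the product, with the ring nearly closed. It inferred that the forming bond would be stretched only slightly beyond its length in the product.

B: Now the calculation. Which energies come first?

A: The level is B3LYP-D3(BJ)/def2-SVP in the gas phase and the energies are given in electronic energy, unless something else is named; a barrier is counted from the minimum at the reactant end of the path. For the step as a whole the calculation puts a 48.8 kcal/mol reaction energy in electronic energy between the minima at the two ends of the path at B3LYP-D3(BJ)/def2-SVP in the gas phase. The climb comes out as a barrier of 61.6 kcal/mol in electronic energy above the minimum at the reactant end of the path at B3LYP-D3(BJ)/def2-SVP in the gas phase. The blind forecast of 45.0 kcal/mol for the barrier in electronic energy above the minimum at the reactant end of the path at B3LYP-D3(BJ)/def2-SVP in the gas phase was 16.6 kcal/mol too low.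

B: Is there any stop on the way up?

A: The path has a single stage.

B: What about the ring-closing distance?

A: The optimised structures show N9-C8 measuring 1.55 Å at the product end of the path and N9-C8 measuring 1.90 Å at the transition state. The forecast of 1.85 Å for N9-C8 was 0.05 Å too short, which counts as a hit.

B: And the electrons, atom by atom and bond by bond?

A: The charges are IAO charges and the bond orders are of Wiberg's kind, in the IAO basis. The carbon under attack shows a charge of -0.05 e on C8 at the reactant end of the path and a charge of 0.17 e on C8 at the transition state. The attacking nitrogen shows a charge of -0.34 e on N9 at the reactant end of the path and a charge of -0.21 e on N9 at the transition state. Around the ring the calculation has an N9-C8 bond order of 0.54 and a C6-C8 bond order of 1.15. The other two ring bonds show a C2-C6 bond order of 1.29 and an N9-C2 bond order of 0.88. N9-C8 stands at 61% of its change in bond order.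

B: So where along the path does the saddle point stand?

A: The blind forecast that the transition state would be late holds: the saddle point is late.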